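Take `[CH:9]#[N+:7][CH2-:2].O=C(c1ccco1)[CH:3]=[CH2:1]>>O=C(c1ccco1)[C@@H:3]1[CH:9]=[N:7][CH2:2][CH2:1]1`: the bonds to be made are C9-C3 and C2-C1, and none has to be broken. The step drawn here, read from left to right, is a 1,3-dipolar cycloaddition of a nitrile ylide to an alkene.

What does the first molecule bring? `[CH:9]#[N+:7][CH2-:2]` is a chain of three heavy atoms. C9 bears one hydrogen and is joined by a triple bond to N7, which carries the formal positive charge. N7 is bonded to C2, a methylene end that carries the formal negative charge. The two outer atoms of this chain, C9 and C2, are the carbons that take up the new bonds.

And the partner? In `[CH2:1]=[CH:3]C(=O)c1ccco1`, C1 is a terminal methylene carbon joined by a double bond to C3. C3 bears one hydrogen and the carbonyl carbon of a ketone. On its other side that carbonyl carbon carries a furan ring, attached through the ring carbon next to the ring oxygen. The carbonyl group and the furan ring hold no bond that changes as drawn.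

Which atom meets which? C9 binds C3, the alkene carbon that bears the ketone group. C2 binds C1, the alkene carbon that bears only hydrogens. C3-C1 drops to a single bond.

What is new in `O=C(c1ccco1)[C@@H:3]1[CH:9]=[N:7][CH2:2][CH2:1]1`? A five-membered ring of C3, C9, N7, C2 and C1 has closed, and a double bond joins C9 and N7. N7 and C2 carry no formal charge here. C3 is now a stereocentre, bearing the ketone group and one hydrogen.

Both barriers are electronic energies in the gas phase, counted from the complex of the two partners, on geometries from B3LYP-D3(BJ)/def2-SVP. The two molecules first bind to a complex that lies 6.9 kcal/mol below them at B3LYP-D3(BJ)/def2-SVP; the saddle point lies above that complex and 2.2 kcal/mol below the separated molecules: hence the barriers here count from the complex. One caution: in a basis of this size each partner borrows the other's basis functions once the two are close, which lowers the complex and the transition state by a few kcal/mol against the separated molecules (basis-set superposition).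

At B3LYP-D3(BJ)/def2-SVP this step's barrier is 4.7 kcal/mol, at B3LYP-D3(BJ)/def2-TZVP 4.5 kcal/mol: a move by -0.2 kcal/mol. Over 193 steps of the class, computed alike, that change has a median of +0.3 kcal/mol; its middle eight tenths run from -0.3 kcal/mol to +0.7 kcal/mol: this step lies inside that span. Between B3LYP-D3(BJ)/def2-SVP and B3LYP-D3(BJ)/def2-TZVP the class's median move is small, +0.3 kcal/mol: on a next step of this class computed alike it is the allowance that counts: 0.6 kcal/mol around the barrier at B3LYP-D3(BJ)/def2-SVP with the median added, as in eight of ten or more of these steps. This step's own sum, 5.0 kcal/mol, misses its barrier at B3LYP-D3(BJ)/def2-TZVP by 0.5 kcal/mol: within the allowance; without the median added the miss is 0.2 kcal/mol; this step is itself among the 193 steps counted.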